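`[Au+:3]<-1(<-[P:2](C(C)(C)C)(C)C(C)(C)C)<-[C:5](c2cc(ccc2[NH2:1])-c2noc(C)c2-c2ccc(cc2)OC)#[C:4]1C`

We start at the metal: Au3 holds P2 and, side-on, the alkyne C5-C4, where C4 carries a methyl and C5 an aryl ring whose neighbouring ring carbon bears the amino nitrogen N1. That same aryl ring also bears an isoxazole, itself carrying a methyl and a methoxyphenyl group. Here is the step: `[Au+:3]<-1(<-[P:2](C(C)(C)C)(C)C(C)(C)C)<-[C:5](c2cc(ccc2[NH2:1])-c2noc(C)c2-c2ccc(cc2)OC)#[C:4]1C>>[Au:3](<-[P:2](C(C)(C)C)(C(C)(C)C)C)[C:5]1=[C:4]([NH2+:1]c2c1cc(cc2)-c1c(-c2ccc(OC)cc2)c(on1)C)C`

The ligands on Au3 at the start include di-tert-butylmethylphosphine. What happens here is the closure of a five-membered ring by a neighbouring heteroatom on a gold-bound alkyne. In the drawing C4-N1 forms while Au3-C4 breaks. The source of both geometries and energies is OrbMol v2 (a neural network potential). The complex is a singly charged cation, taken without a counterion. We put a forecast on the board.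

The forecaster was given the drawing, the kind of step, the method and a note on the starting form, and no number. The forecaster took the phosphine for a strong donor that held the gold firmly as a linear fragment, at some cost to the electrophilic pull on the alkyne, and it placed the tert-butyl bulk away from the ring-closing site. It reasoned that N1 could reach C4 only if the gold slipped toward C5, a motion it took to be helped by the aryl group and by the cation-stabilising methyl on C4, though it was probably mistaken about the aryl group, which would stabilise positive charge at C5 rather than at C4. It judged N1 a weak nucleophile, its lone pair being shared with the arene, and it saw strain in a short tether that had to bend the alkyne. It thought the gas-phase end limited the driving force, with the charge localised on an ammonium centre, yet it counted on new sigma bonds and a strong gold-carbon bond to keep the step downhill. It pictured a fairly central saddle, with N1 well on its way to C4 and the gold sliding onto C5.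

Now we read the calculation off the board. OrbMol v2 approximates ωB97M-V/def2-TZVPD; a small network trained at this level on like steps corrected its electronic energies. The electronic energies hold no zero-point energy. Values are gas-phase electronic energy, counted from the starting minimum, where nothing else is named. The path climbs to a saddle point 16.3 kcal/mol above the start in electronic energy. The path was traced from a single starting conformer. The guess of 15.0 kcal/mol for the barrier in electronic energy turned out 1.3 kcal/mol too low. Counted from the start, the final form is 3.6 kcal/mol lower in electronic energy. The guess for end minus start in electronic energy, -7.0 kcal/mol, was 3.4 kcal/mol too low. The finish then faces an activation barrier of 19.9 kcal/mol in electronic energy for the way back. We also write down an activation barrier of 16.4 kcal/mol in free energy (298 K, one atmosphere, low modes after Grimme). The correction enters the electronic energy only, and the thermal terms are the potential's own. In free energy at 298 K the end lies at 0.6 kcal/mol against the start.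

Next we sketch the atoms, beginning at the metal. At the top Au3-C5 measures 2.11 Å; it is 2.31 Å at the outset and 2.07 Å at the finish. The angle Au3-C5-C4 is 74° at the outset, 111° at the top and 129° at the finish. The angle P2-Au3-C5 is 170° at the top and 176° at the finish. C5-C4 runs from 1.23 Å at the outset to 1.26 Å at the top and to 1.33 Å at the finish. Then we turn to the new ring. C4-N1 runs from 2.31 Å at the top to 1.52 Å at the finish. The forecast of 2.00 Å for C4-N1 in the transition structure came out 0.31 Å too short. Au3-C4 passes from 2.29 Å through 2.81 Å at the top to 3.09 Å. The guess for Au3-C4 in the transition state, 2.75 Å, came out 0.06 Å too short.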